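`CC[C:2]([CH:7]=[CH2:4])=[CH2:3].CCOC(=O)[C:6]#[CH:8]`

Notes to self on this saddle point: the ring to watch holds the six reacting atoms C2, C3, C6, C8, C4 and C7, and the reaction as drawn is `CC[C:2]([CH:7]=[CH2:4])=[CH2:3].CCOC(=O)[C:6]#[CH:8]>>CCOC(=O)[C:6]1=[CH:8][CH2:4][CH:7]=[C:2](CC)[CH2:3]1`.

Reading the structures: in `[CH2:4]=[CH:7][C:2](=[CH2:3])CC` the double bonds are C2-C3 and C4-C7, linked through the single bond C2-C7, and C2 carries the ethyl group. In `[CH:8]#[C:6]C(=O)OCC` the triple bond is C6-C8, with the ester group on C6 and a hydrogen on C8. Two bonds form, C4-C8 and C3-C6, and the product `CCOC(=O)[C:6]1=[CH:8][CH2:4][CH:7]=[C:2](CC)[CH2:3]1` is a six-membered ring. C2-C3 drops to a single bond, C4-C7 drops to a single bond, and C7-C2 rises to a double bond. C6-C8 is drawn as a double bond in the product, with the ester group still on C6.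

The step drawn here, read from left to right, is a Diels-Alder reaction with an alkyne as the dienophile. Turning an acyl group about its bond to the alkyne carbon can give more than one saddle point, and only one of them is given here, so its barrier is not shown to be the lowest; in a check of twelve reactions of ester and ketone alkynes (b3lyp-d3bj with def2-svp, three starts each, one group turned) two or three were found, the next about as high as the lowest on ten.

The saddle point and the minima on both sides were optimised at B3LYP-D3(BJ)/def2-SVP in the gas phase, and every other level here is a single point on those structures. How high is the barrier at that level? What does each of the other levels give for this saddle point? How far does each of them sit from the first number?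

Convention for these notes: energies are given in electronic energy at B3LYP-D3(BJ)/def2-SVP in the gas phase and a barrier is counted from the separated molecules, unless something else is named. Home base comes first, where the calculation gives a barrier of 10.4 kcal/mol at B3LYP-D3(BJ)/def2-SVP in the gas phase, in electronic energy, above the separated molecules. Next on my list is a barrier of 19.3 kcal/mol at B3LYP/def2-SVP//B3LYP-D3(BJ)/def2-SVP in the gas phase, in electronic energy, above the separated molecules. A change of basis set brings a barrier of 14.0 kcal/mol at B3LYP-D3(BJ)/def2-TZVP//B3LYP-D3(BJ)/def2-SVP in the gas phase, in electronic energy, above the separated molecules. Another functional enters with a barrier of 9.1 kcal/mol at PBE0-D3(BJ)/def2-SVP//B3LYP-D3(BJ)/def2-SVP in the gas phase, in electronic energy, above the separated molecules. The final name on the list comes with two basis sets, and the first of them yields a barrier of 17.4 kcal/mol at ωB97X-D/6-311+G(d,p)//B3LYP-D3(BJ)/def2-SVP in the gas phase, in electronic energy, above the separated molecules. The second yields a barrier of 18.5 kcal/mol at ωB97X-D/def2-TZVP//B3LYP-D3(BJ)/def2-SVP in the gas phase, in electronic energy, above the separated molecules.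

Now the reaction energies, in the same order. Home base has a -74.7 kcal/mol reaction energy at B3LYP-D3(BJ)/def2-SVP in the gas phase, in electronic energy, between the separate, relaxed molecules of the two sides. Next comes a -68.1 kcal/mol reaction energy at B3LYP/def2-SVP//B3LYP-D3(BJ)/def2-SVP in the gas phase, in electronic energy, between the separate, relaxed molecules of the two sides. The change of basis set brings a -66.2 kcal/mol reaction energy at B3LYP-D3(BJ)/def2-TZVP//B3LYP-D3(BJ)/def2-SVP in the gas phase, in electronic energy, between the separate, relaxed molecules of the two sides. The other functional gives a -85.2 kcal/mol reaction energy at PBE0-D3(BJ)/def2-SVP//B3LYP-D3(BJ)/def2-SVP in the gas phase, in electronic energy, between the separate, relaxed molecules of the two sides. The final pair opens with a -73.1 kcal/mol reaction energy at ωB97X-D/6-311+G(d,p)//B3LYP-D3(BJ)/def2-SVP in the gas phase, in electronic energy, between the separate, relaxed molecules of the two sides. It closes with a -72.2 kcal/mol reaction energy at ωB97X-D/def2-TZVP//B3LYP-D3(BJ)/def2-SVP in the gas phase, in electronic energy, between the separate, relaxed molecules of the two sides.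

Now the shifts against the level of the structures, with the dispersion term as a separate item to start. Here, at B3LYP-D3(BJ)/def2-SVP, in electronic energy, the D3(BJ) dispersion term lowers the barrier, counted from the separated molecules, by 8.9 kcal/mol. On to the basis set: going from B3LYP-D3(BJ)/def2-SVP to B3LYP-D3(BJ)/def2-TZVP//B3LYP-D3(BJ)/def2-SVP, in electronic energy in the gas phase, raises the barrier, counted from the separated molecules, by 3.6 kcal/mol. For the other functional, going from B3LYP-D3(BJ)/def2-SVP to PBE0-D3(BJ)/def2-SVP//B3LYP-D3(BJ)/def2-SVP, in electronic energy in the gas phase, lowers the barrier, counted from the separated molecules, by 1.3 kcal/mol. Then, going from B3LYP-D3(BJ)/def2-SVP to ωB97X-D/6-311+G(d,p)//B3LYP-D3(BJ)/def2-SVP, in electronic energy in the gas phase, raises the barrier, counted from the separated molecules, by 7.0 kcal/mol. Finally, going from B3LYP-D3(BJ)/def2-SVP to ωB97X-D/def2-TZVP//B3LYP-D3(BJ)/def2-SVP, in electronic energy in the gas phase, raises the barrier, counted from the separated molecules, by 8.1 kcal/mol.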